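`C[N+:5]([B-:1](F)(F)[CH2:6][C:2](c1cccnc1)=[CH2:8])=[CH2:7]`

Bonds first: C8-C7 has to form and C6-B1 has to break, in the step as drawn: `C[N+:5]([B-:1](F)(F)[CH2:6][C:2](c1cccnc1)=[CH2:8])=[CH2:7]>>C[N:5]([B:1](F)F)[CH2:7][CH2:8][C:2](c1cccnc1)=[CH2:6]`. As drawn, from left to right, this step is a transfer of the allyl group from boron to the imine carbon within the adduct of an allylborane with an imine, over a ring of six, giving an aminoborane.

Note to self, reading the drawing slowly. B1 carries two fluorines and stands between N5 and C6, with a formal negative charge on B1 and a formal positive charge on N5. N5 bears a methyl group and is double-bonded to C7, a methylene end. C6 is a methylene joined to C2. C2 bears the pyridine ring and the double bond to C8, another methylene end. So the allyl unit C6, C2, C8 hangs on boron through C6, and its free end C8 is the carbon that has to reach C7.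

Now the right side of the arrow. C2-C6 rises to a double bond, and C8-C2 drops to a single bond. N5-C7 drops to a single bond as well, and C7 now stands between N5 and C8. B1 has three neighbours there, N5 and the two fluorines, and neither atom carries a formal charge. The methyl group on N5 and the pyridine ring on C2 stay where they are. Going round, B1, N5, C7, C8, C2 and C6 are the reacting atoms, and at the transition state they form a ring of six, with the shape of a boat.

Conventions for the path: unless something else is named, barriers are counted from the minimum at the reactant end of the path and given in electronic energy, in the gas phase, at B3LYP-D3(BJ)/def2-SVP. For the bonds, the charges are IAO charges and the bond orders are of Wiberg's kind, in the IAO basis.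

Watch C8 and C7, and C6-B1: once 25% of the stretch of the path in which the bonds change lies behind, the electronic energy at B3LYP-D3(BJ)/def2-SVP in the gas phase has come to 7.8 kcal/mol above the minimum at the reactant end of the path; C8-C7 measures 2.42 Å (bond order 0.17), C6-B1 measures 1.71 Å (0.77).

Where does the transition state lie? The transition state lies at 46% of the stretch of the path in which the bonds change.

How high is the barrier? It comes out as a barrier of 11.3 kcal/mol at B3LYP-D3(BJ)/def2-SVP in the gas phase, in electronic energy, above the minimum at the reactant end of the path. Beside it stands a barrier of 15.6 kcal/mol at ωB97M-V/def2-TZVP//B3LYP-D3(BJ)/def2-SVP in the gas phase, in electronic energy, above the minimum at the reactant end of the path.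

Judged by the bonds, is that transition state early, central or late? Early or late is judged here by the bond orders: on average the two forming and breaking bonds have come 40% of their way at the transition state (early under 40%, late over 60%), which makes it central; the place on the way, in per cent of the stretch, is a second measure. The path runs in one stage.

Back to C8-C7 and C6-B1: once 99% of the stretch of the path in which the bonds change lies behind, the electronic energy at B3LYP-D3(BJ)/def2-SVP in the gas phase has come to 14.1 kcal/mol below the minimum at the reactant end of the path; C8-C7 measures 1.59 Å (bond order 0.95), C6-B1 measures 2.56 Å (0.06). At 99% of that stretch the path is not yet at its end: the energy there lies 11.4 kcal/mol above the minimum at the product end of the path. Over the whole step the calculation gives a reaction energy of -25.5 kcal/mol at B3LYP-D3(BJ)/def2-SVP in the gas phase, in electronic energy, between the minima at the two ends of the path.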